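Which groups sit on or next to the reacting atoms of `C[B:1](C)[CH2:9][C:7](c1ccc([N+](=O)[O-])cc1)=[O:4]>>C[B:1](C)[O:4][C:7](c1ccc([N+](=O)[O-])cc1)=[CH2:9]`? The boron atom B1 carries two methyl groups and the methylene carbon C9. C9 has two hydrogens and links B1 to the carbonyl carbon C7. C7 is double-bonded to the oxygen O4 and also bears a benzene ring, which has a nitro group para to C7. O4 has C7 as its one neighbour. As drawn, from left to right, this step is a 1,3-shift of boron from carbon to oxygen in an alpha-boryl ketone.

What kind of molecule is the reactant? It is a neutral ketone with boron on the carbon next to the carbonyl group. B1 has three carbon neighbours, C9 and the two methyl carbons, and no bond to oxygen. The formal charges as drawn stand inside the nitro group, a plus on its nitrogen and a minus on one of its oxygens. None of the reacting atoms carries a formal charge.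

Which bonds change among the labelled atoms? B1-O4 forms as a new bond. B1-C9 breaks. C9-C7 rises to a double bond. C7-O4 drops to a single bond.

What is new in the product? B1 now bears O4 in place of C9, beside its two methyl groups. O4 links B1 to C7. C7 and C9 share a carbon-carbon double bond, and C9 is a methylene end with its two hydrogens.

What stays untouched as drawn? No bond in the two methyl groups, the benzene ring or the nitro group changes. One molecule stands on each side, built from the same atoms.

Barriers from the reactant at its lowest located minimum, in electronic energy, in the gas phase, on geometries optimised at B3LYP-D3(BJ)/def2-SVP. Between B3LYP/def2-SVP and B3LYP-D3(BJ)/def2-SVP this step's barrier moves by +0.9 kcal/mol: from 9.3 kcal/mol to 10.2 kcal/mol. Of its class 50 steps are computed alike: for them that move has a median of +0.7 kcal/mol, and eight of ten lie between 0.0 kcal/mol and +1.4 kcal/mol: this step lies inside that span. The barrier at B3LYP/def2-SVP with the class's median added came within 0.7 kcal/mol of the barrier at B3LYP-D3(BJ)/def2-SVP in eight of ten or more of these steps: allow for as much on a next step of the class. For this step the sum is 10.0 kcal/mol and the barrier at B3LYP-D3(BJ)/def2-SVP 10.2 kcal/mol: 0.2 kcal/mol apart, within the allowance; without the median added the miss is 0.9 kcal/mol; this step is one of the 50 steps counted.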